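`O=C1CC[N+:3](=[CH2:2])[N-:9]1.C1CC1[N:8]=[CH2:5]`

We want two new bonds on this board, C2-N8 and N9-C5, and the step as drawn is `O=C1CC[N+:3](=[CH2:2])[N-:9]1.C1CC1[N:8]=[CH2:5]>>O=C1CC[N:3]2[CH2:2][N:8](C3CC3)[CH2:5][N:9]12`. The step drawn here, read from left to right, is a 1,3-dipolar cycloaddition of an azomethine imine to an imine. Partner A is `[CH2:2]=[N+:3]1CCC(=O)[N-:9]1`, which bears C2, N3 and N9, and partner B is `[CH2:5]=[N:8]C1CC1`, which bears C5 and N8. In the same step, C2-N3 drops to a single bond and N8-C5 drops to a single bond. Now let us read what sits around these atoms. The ring of partner A has five members and holds a carbonyl group. N3 carries the formal positive charge and N9 the formal negative charge. N9 is bonded directly to the carbonyl carbon. C2 is a methylene end on N3, and C5 is a methylene end on N8, where the cyclopropyl group also stands. Once both new bonds exist, a second ring has closed, and N3 and N9 are the atoms it shares with the old one.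

Several things are open. How long are C2-N8 and N9-C5 at the saddle point? How far has each come on its way to the product? Which partner gives electrons to which?

Let us go to the saddle point, which the calculation locates with a single imaginary frequency of 410i cm-1. Its optimised structure has lengths of 1.96 Å for C2-N8 and 2.21 Å for N9-C5 at the transition state. For comparison, the product has C2-N8 at 1.46 Å at the product end of the path and N9-C5 at 1.46 Å. What moves in the imaginary mode? C2-N8 makes up 85% of the stretching of the two forming bonds in the imaginary mode, and N9-C5 makes up 15% of the stretching of the two forming bonds in the imaginary mode.

Now we turn from lengths to bonding. Bond orders are Wiberg bond orders in the IAO basis and charges are IAO charges, at B3LYP-D3(BJ)/def2-SVP. How far has each new bond come? The saddle point has a bond order of 0.45 for C2-N8 at the transition state and a bond order of 0.30 for N9-C5. On that scale, C2-N8 has covered 43% of the way to its product bond order, and N9-C5 has covered 30% of the way to its product bond order. What about the two bonds that start out double? Here we read a bond order of 1.37 for C2-N3 and a bond order of 1.57 for N8-C5. Where does all this place the saddle point between the two ends? The two forming bonds have made 36% of their change in bond order on average, and the transition state is early. The path has a single stage, with a synchronicity of 0.81 at the transition state.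

And the electrons? Partner B has given up 0.05 e of charge at the transition state, and partner A has taken up 0.05 e of charge at the transition state.

Only now do we ask about energy. Barriers are counted from the complex of the two partners; unless something else is named they are given in enthalpy, in the gas phase, at ωB97M-V/def2-TZVP//B3LYP-D3(BJ)/def2-SVP. How high is the climb? The calculation arrives at a barrier in enthalpy above the complex of the two partners at ωB97M-V/def2-TZVP//B3LYP-D3(BJ)/def2-SVP in the gas phase that comes to 12.3 kcal/mol. Where does the step end? It comes to rest with a -26.3 kcal/mol reaction energy in enthalpy between the minima at the two ends of the path at ωB97M-V/def2-TZVP//B3LYP-D3(BJ)/def2-SVP in the gas phase.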